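`Clc1ccc([C:1]#[N+:8][S-:7])cc1.O=C[CH:6]=[CH2:3]`

You asked: if the one group on C6 of the alkene is changed, from formyl to oxazol-2-yl, carbamoyl and methoxycarbonyl, how high is the barrier of the ring closure in each case, and what else changes with it?

Let us start from the structures. The position that varies is C6. The other partner is `[S-][N+]#Cc1ccc(Cl)cc1` in all four members, and the alkene is `C=CC=O` for formyl, `C=Cc1ncco1` for oxazol-2-yl, `C=CC(N)=O` for carbamoyl and `C=CC(=O)OC` for methoxycarbonyl. Here is the formyl member with its reacting atoms labelled: `Clc1ccc([C:1]#[N+:8][S-:7])cc1.O=C[CH:6]=[CH2:3]>>O=C[C@H:6]1[S:7][N:8]=[C:1](c2ccc(Cl)cc2)[CH2:3]1`.

The same bonds change in all four. In the partner that holds the chlorophenyl ring, C1 carries that ring and is triply bonded to N8, and N8 is bonded to S7. As drawn, N8 has a positive formal charge and S7 a negative one. In the alkene, C3 is the bare methylene end and C6 is the carbon with the group. Two bonds form: C1-C3 and S7-C6. C3-C6 drops to a single bond, and C1-N8 goes from triple to double as drawn. The product holds a ring of five atoms, C1, N8, S7, C6 and C3, and C6, now bonded to S7, still carries the group.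

What differs therefore sits directly on a reacting atom. Three of the groups attach to C6 through a carbonyl carbon: in formyl that carbon also bears a hydrogen, in carbamoyl an amino nitrogen, and in methoxycarbonyl a methoxy oxygen. The oxazol-2-yl group attaches through a ring carbon instead, the one between the oxygen and the nitrogen of its own five-membered ring.

How high is the barrier for each member, and which other quantity changes from member to member? One convention serves for everything below: the level is ωB97M-V/def2-TZVP//B3LYP-D3(BJ)/def2-SVP in the gas phase and the energies are given in electronic energy, unless something else is named; a barrier is counted from the separated molecules. Across the four alkenes, in rising order of the barrier in electronic energy above the separated molecules at ωB97M-V/def2-TZVP//B3LYP-D3(BJ)/def2-SVP in the gas phase: the methoxycarbonyl member, 5.3 kcal/mol, and the formyl member, 5.5 kcal/mol, and the carbamoyl member, 5.7 kcal/mol, about the same; the oxazol-2-yl member, 6.8 kcal/mol. The whole series spans a range of 1.5 kcal/mol between the lowest and the highest value of the barrier in electronic energy above the separated molecules at ωB97M-V/def2-TZVP//B3LYP-D3(BJ)/def2-SVP in the gas phase in the series.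

Now take one quantity at a time, beginning with the reaction energy. The formyl alkene comes out with a reaction energy for the formyl member of -51.6 kcal/mol in electronic energy between the separate, relaxed molecules of the two sides at ωB97M-V/def2-TZVP//B3LYP-D3(BJ)/def2-SVP in the gas phase. Next comes a reaction energy for the oxazol-2-yl member of -51.1 kcal/mol in electronic energy between the separate, relaxed molecules of the two sides at ωB97M-V/def2-TZVP//B3LYP-D3(BJ)/def2-SVP in the gas phase. Then there is a reaction energy for the carbamoyl member of -54.1 kcal/mol in electronic energy between the separate, relaxed molecules of the two sides at ωB97M-V/def2-TZVP//B3LYP-D3(BJ)/def2-SVP in the gas phase. The remaining alkene has a reaction energy for the methoxycarbonyl member of -52.4 kcal/mol in electronic energy between the separate, relaxed molecules of the two sides at ωB97M-V/def2-TZVP//B3LYP-D3(BJ)/def2-SVP in the gas phase.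

What about the geometry at the saddle point? Take the bond that reaches the carbon with the group. In rising order of the length of S7-C6 at the transition state: the methoxycarbonyl member, 2.80 Å, and the carbamoyl member, 2.82 Å, and the formyl member, 2.83 Å, about the same; the oxazol-2-yl member, 2.88 Å.

And the other new bond? The optimised structures have C1-C3 at 2.26 Å at the transition state of the formyl member and C1-C3 at 2.23 Å at the transition state of the oxazol-2-yl member. They also have C1-C3 at 2.24 Å at the transition state of the carbamoyl member and C1-C3 at 2.25 Å at the transition state of the methoxycarbonyl member.

How far have the two new bonds come by that point? Bond orders are Wiberg bond orders in the IAO basis, at B3LYP-D3(BJ)/def2-SVP. The transition state is early in all four members. We can go through the members one at a time. C1-C3 has made 27% of its change in bond order at the transition state of the formyl member, and S7-C6 has made 19% of its change in bond order. Next, with the ring on C6, C1-C3 has made 29% of its change in bond order at the transition state of the oxazol-2-yl member, and S7-C6 has made 20% of its change in bond order. Back among the carbonyl groups, C1-C3 has made 28% of its change in bond order at the transition state of the carbamoyl member, and S7-C6 has made 21% of its change in bond order. For the remaining alkene, C1-C3 has made 28% of its change in bond order at the transition state of the methoxycarbonyl member, and S7-C6 has made 21% of its change in bond order.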